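`CC(=O)[N-:9][N+:4](C)=[CH2:3].Fc1ccc([C:7]#[CH:1])cc1`

Notes to self, reading the drawing. The left molecule is a chain of three heavy atoms, C3, N4 and N9, with two hydrogens on C3, a methyl group on N4 and an acetyl group on N9. C3 is double-bonded to N4; N4 carries the formal plus charge and N9 the formal minus charge. The right molecule is a terminal alkyne: C1 bears one hydrogen, and C7 bears a phenyl ring with a fluorine para to the alkyne. The whole step as drawn: `CC(=O)[N-:9][N+:4](C)=[CH2:3].Fc1ccc([C:7]#[CH:1])cc1>>CC(=O)[N:9]1[N:4](C)[CH2:3][C:7](c2ccc(F)cc2)=[CH:1]1`. The step drawn here, read from left to right, is a 1,3-dipolar cycloaddition of an azomethine imine to an alkyne.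

Now the bonds, pair by pair. Two bonds form. The methylene end C3 meets the aryl-bearing carbon C7, and C3-C7 forms. The nitrogen end N9 meets the hydrogen-bearing carbon C1, and N9-C1 forms. C3-N4 drops to a single bond. C7-C1 drops to a double bond. What is new in the product is a five-membered ring of N9, N4, C3, C7 and C1, with no formal charges drawn on it. C3 is now a ring methylene between N4 and C7. C7 carries the aryl group on the ring double bond, and C1 carries its hydrogen and N9. N9 now has three single bonds, to N4, C1 and the acetyl carbon.

In this class two molecules meet at the saddle point; level, geometries and harmonic frequencies: B3LYP-D3(BJ)/def2-SVP, gas phase; both barriers count from the separated molecules. To the electronic barrier is added the change in zero-point energy, the energy that a molecule's vibrations keep even at absolute zero. In electronic energy the barrier is 8.5 kcal/mol, with zero-point energy 9.3 kcal/mol: this step's correction comes to +0.8 kcal/mol. In the 65 steps counted for this class the median correction is +1.0 kcal/mol, four in five from +0.7 kcal/mol to +1.2 kcal/mol; this step's correction lies inside that range. To estimate a further step of this class, add 1.0 kcal/mol to its electronic barrier and expect to be within 0.3 kcal/mol, as for at least four in five counted steps. On this step the rule predicts 9.5 kcal/mol, the calculation finds 9.3 kcal/mol, 0.2 kcal/mol away, inside the margin.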